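Good morning, everyone. Start with the reaction as drawn: `CC[C@H:7]([C:8](C)=[O:2])[Si:6](C)(C)C>>CC/[CH:7]=[C:8](\C)[O:2][Si:6](C)(C)C`. On the left, look at C7. It carries four different things: an ethyl group, a hydrogen, the silicon Si6 with its three methyl groups, and C8. Next door, C8 is a ketone carbon: it bears a methyl group and a double bond to O2. So you have a trimethylsilyl group on the carbon next to a carbonyl group.

Now the right-hand side. Where has the silicon gone? Si6 still carries its three methyl groups, but its fourth bond now goes to O2. O2 stands between Si6 and C8, and C8 is joined to C7 by a double bond. C7 keeps its ethyl group and its hydrogen, and C8 keeps its methyl group. Count the atoms on each side and you find the same set: nothing enters and nothing leaves, so this is a rearrangement within one molecule.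

Which bonds must change? At silicon, Si6-O2 forms and Si6-C7 breaks: one bond made, one bond lost. And what of the carbonyl group? C8-O2 drops to a single bond, and C7-C8 rises to a double bond. What else can you read from the drawing? C7 is a stereocentre on the left. On the right it is a doubly bonded carbon with three neighbours, so that stereocentre is gone. The ethyl group, the methyl group on C8 and the three methyl groups on silicon take part in none of these bond changes.

How high is the pass between these two structures?

Energies are electronic, at B3LYP-D3(BJ)/def2-SVP; the barrier is counted from the minimum at the reactant end of the path; each number in a solvent rests on single points at the gas-phase geometries and is set against the gas phase; 0.5 kcal/mol or less counts as about the same. The calculation finds a barrier of 31.1 kcal/mol in the gas phase. Keep your eye on Si6, bonded to C7 at one end of this step and to O2 at the other. Acetonitrile raises the barrier by 1.6 kcal/mol in the conductor-like model and raises it by 1.2 kcal/mol in SMD. Toluene raises the barrier by 0.8 kcal/mol in the conductor-like model and raises it by 0.5 kcal/mol in SMD: the second counts as about the same as in the gas phase. Acetonitrile leaves the barrier 0.8 kcal/mol above where toluene leaves it, both in the conductor-like model. The charges are IAO charges. The labelled atoms are Si6, the silicon of the trimethylsilyl group, C7, the carbon bearing the ethyl group, C8, the carbonyl carbon bearing the methyl group, and O2, the carbonyl oxygen; at them Si6-O2 forms, Si6-C7 breaks, C7-C8 rises to a double bond and C8-O2 drops to a single bond. Signs aside, the labelled atoms bear about as much charge at the transition state as at the reactant end of the path. Of every 100 steps computed alike whose labelled atoms bear about as much charge, signs aside, at the transition state, acetonitrile in the conductor-like model lowers the barrier in 51, leaves it about the same in 33 and raises it in 16: this step is one of the 16 with the higher barrier; in SMD acetonitrile raises this step's barrier.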